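What sits on the reacting atoms? In `C1CC1[N+:5](=[CH2:1])[O-:4]` the nitrogen N5 carries a cyclopropyl group and a formal positive charge. The oxygen O4 on it bears a formal negative charge, and C1 is a methylene end joined to N5 by a double bond. In `CCC[C:3]#[C:7]C` a triple bond joins C3 and C7. C3 carries a propyl group and C7 a methyl group. Neither alkyne carbon bears a hydrogen, and each holds one alkyl group.

Which bonds can form? The two ends, C1 and O4, can each meet either alkyne carbon, and that opens two paths. Path 2 is `C1CC1[N+:5](=[CH2:1])[O-:4].CCC[C:3]#[C:7]C>>CCC[C:3]1=[C:7](C)[O:4][N:5](C2CC2)[CH2:1]1`: C1-C3 and O4-C7 form, with the propyl-bearing carbon joined to C1 and the methyl-bearing carbon joined to oxygen. Path 1 is `C1CC1[N+:5](=[CH2:1])[O-:4].CCC[C:3]#[C:7]C>>CCC[C:3]1=[C:7](C)[CH2:1][N:5](C2CC2)[O:4]1`: C1-C7 and O4-C3 form, and the two alkyl groups trade places. Two bonds form on each path, one between carbons and one between carbon and oxygen. Each product, `CCC[C:3]1=[C:7](C)[O:4][N:5](C2CC2)[CH2:1]1` on path 2 and `CCC[C:3]1=[C:7](C)[CH2:1][N:5](C2CC2)[O:4]1` on path 1, holds a five-membered ring of C1, C3, C7, O4 and N5. In both products C1-N5 drops to a single bond, the triple bond between C3 and C7 becomes a double bond, and the formal charges on N5 and O4 are gone.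

Which orientation should have the lower barrier? The forecaster reasoned that C3 and C7 would differ too little in electronic terms to choose between the orientations. The forecaster judged that the space around the forming ring would decide. The forecaster thought that C1 would be the more encumbered end because of the cyclopropyl group on the neighbouring nitrogen, a mistaken reason, since that nitrogen is bonded to O4 as well as to C1. It reasoned that O4 would be the open end. Path 1 would send the propyl group to that open end, and path 2, on that mistaken premise, would push it toward the cyclopropyl group. That push should raise the barrier slightly. The forecaster expected that path 1 would have the lower barrier.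

The setting, unless another is named: electronic energy, ωB97M-V/def2-TZVP//B3LYP-D3(BJ)/def2-SVP, the gas phase, with a barrier measured from the separated molecules. Now the two barriers. The blind forecast that path 1 would have the lower barrier does not hold: the barrier in electronic energy above the separated molecules at ωB97M-V/def2-TZVP//B3LYP-D3(BJ)/def2-SVP in the gas phase on path 2, 15.6 kcal/mol, and that on path 1, 15.8 kcal/mol, are about the same.

What does each transition state look like? By bond order is meant the Wiberg bond order in the IAO basis, at B3LYP-D3(BJ)/def2-SVP. In both, the reacting atoms form a ring of five atoms. The bonds to watch are the two new ones, C1-C3 and O4-C7 on path 2, C1-C7 and O4-C3 on path 1. C1-C3 stands at 37% of its change in bond order at the transition state of path 2, and O4-C7 stands at 27% of its change in bond order. For the other orientation, C1-C7 stands at 36% of its change in bond order at the transition state of path 1, and O4-C3 stands at 28% of its change in bond order. The transition state is early in both paths. The two paths are about the same in the mean share of their change in bond order that the two forming bonds have made and the synchronicity, all at the transition state.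

Can the two barriers be told apart? The barrier in electronic energy above the separated molecules at ωB97M-V/def2-TZVP//B3LYP-D3(BJ)/def2-SVP in the gas phase of path 1 and that of path 2 lie 0.2 kcal/mol apart, which counts as about the same. Path 2 and path 1 lie too close to name a winner.

What of the two products? The reaction energy in electronic energy between the separate, relaxed molecules of the two sides at ωB97M-V/def2-TZVP//B3LYP-D3(BJ)/def2-SVP in the gas phase on path 2, -50.6 kcal/mol, and that on path 1, -50.4 kcal/mol, are about the same.

One last comparison remains for the two barriers. The barrier in electronic energy above the separated molecules at B3LYP-D3(BJ)/def2-SVP in the gas phase on path 2, 10.9 kcal/mol, and that on path 1, 11.0 kcal/mol, are about the same.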